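Student: What does it do to the barrier if the bromine on the furan is exchanged for a cyano group?

Tutor: Start with the drawn structures. In `Br[c:8]1[cH:7][cH:6]o[cH:1]1.C[C:4]([N+](=O)[O-])=[CH2:3]>>C[C@:4]1([N+](=O)[O-])[C@@H:1]2O[C@@H:6]([CH:7]=[C:8]2Br)[CH2:3]1` the furan `Br[c:8]1[cH:7][cH:6]o[cH:1]1` meets the nitroalkene `[CH2:3]=[C:4](C)[N+](=O)[O-]`. C6-C3 forms and C1-C4 forms, and the reacting atoms make a ring of six atoms at the transition state. C3 is the methylene end of the alkene. C4 bears the methyl group and the nitro group. C1 and C6 are the two furan carbons next to the ring oxygen. The group that varies stands on C8, which gets no new bond itself but is directly joined to C1. In the second member the furan is `N#Cc1ccoc1`, and nothing else is altered.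

From the structures alone, the forecaster reasoned that the nitro group would make the alkene take up electrons from the furan. It reasoned that a cyano group on C8 would pull density out of the ring, and that this would leave the furan a poorer partner. The forecaster thought that bromine would withdraw only weakly and would give some density back through its lone pairs. The forecaster expected the bromo member to react with the lower barrier, and it expected the gap to the cyano member to be clear.

For the energies that come now, the level is ωB97M-V/def2-TZVP//B3LYP-D3(BJ)/def2-SVP in the gas phase and the energies are given in electronic energy, unless something else is named; a barrier is counted from the separated molecules. On the order of the two members, the blind forecast that the bromo member would have the lower barrier holds: the barrier in electronic energy above the separated molecules at ωB97M-V/def2-TZVP//B3LYP-D3(BJ)/def2-SVP in the gas phase for the bromo member, 18.0 kcal/mol, is lower than that for the cyano member, 20.8 kcal/mol. From one member to the other, the barrier in electronic energy above the separated molecules at ωB97M-V/def2-TZVP//B3LYP-D3(BJ)/def2-SVP in the gas phase of the cyano member lies 2.8 kcal/mol above that of the bromo member. As to the size of that gap, the blind forecast of 1.5 kcal/mol for the gap by which the bromo member would lie below the other, both barriers taken in electronic energy above the separated molecules at ωB97M-V/def2-TZVP//B3LYP-D3(BJ)/def2-SVP in the gas phase, came out 1.3 kcal/mol too small, which counts as a hit.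

Now look at each transition state. The varied group is a neighbour of C1. The bond to ask about next is C1-C4. In the optimised structures, C1-C4 at the transition state of the bromo member, 2.43 Å, is longer than that bond at the transition state of the cyano member, 2.33 Å. The other new bond lies across the ring from the varied group; the bromo member shows C6-C3 measuring 1.93 Å at the transition state of the bromo member, and the cyano member shows C6-C3 measuring 1.96 Å at the transition state of the cyano member.

Lengths are one gauge, bond orders another, and the bond orders are of Wiberg's kind, in the IAO basis, at B3LYP-D3(BJ)/def2-SVP. By that gauge the share of its change in bond order that C6-C3 has made at the transition state of the bromo member, 56%, and that at the transition state of the cyano member, 54%, are about the same. For the bond beside the varied group, C1-C4 stands at 28% of its change in bond order at the transition state of the bromo member, while C1-C4 stands at 33% of its change in bond order at the transition state of the cyano member. Within the bromo member, at the transition state of the bromo member, C6-C3 is further along than C1-C4. Along the path, the transition state is central in both members. Where the step ends, the reaction energy in electronic energy between the separate, relaxed molecules of the two sides at ωB97M-V/def2-TZVP//B3LYP-D3(BJ)/def2-SVP in the gas phase for the bromo member, -17.1 kcal/mol, is lower than that for the cyano member, -14.6 kcal/mol.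

Which C1-C4 distance at the transition state goes with which barrier in this pair?

In this pair the lower barrier in electronic energy above the separated molecules at ωB97M-V/def2-TZVP//B3LYP-D3(BJ)/def2-SVP in the gas phase goes with the longer C1-C4 distance at the transition state.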